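`CC[S@:6]([CH2:7][CH3:9])=[N:3]C(=O)c1ccoc1`

Look at the sulfur. S6 carries two ethyl groups and a double bond to N3, and N3 carries an acyl group whose carbonyl is attached to a furan ring. One of the ethyl groups reacts: its C7 is bonded to S6, its methyl end is C9, and H9 is one of the hydrogens on C9.

The reaction as drawn is `CC[S@:6]([CH2:7][CH3:9])=[N:3]C(=O)c1ccoc1>>[CH2:9]=[CH2:7].CC[S:6][NH:3]C(=O)c1ccoc1`. Reading across the arrow, the new bond H9-N3 forms, while H9-C9 and C7-S6 break. C9-C7 rises to a double bond, and S6-N3 drops to a single bond.

The step drawn here, read from left to right, is a syn elimination of a sulfilimine over five centres, the nitrogen taking the beta hydrogen, giving an alkene and a sulfenamide.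

The forecaster reasoned that an unsubstituted alkene would get no stabilization and that this would push the barrier up. It expected the acyl group to draw the lone pair of N3 into the carbonyl and make N3 a weaker base, which should raise the barrier further. It argued that the weak, ylide-like sulfur-nitrogen bond should offset this and make the exchange of bonds a reasonable one. For the whole step the forecaster reasoned that the bonds lost and the bonds gained would come close to balancing. It expected ethylene to leave the step on the uphill side.

To put figures on the climb, here the level is ωB97M-V/def2-TZVP//B3LYP-D3(BJ)/def2-SVP in the gas phase, energies are told in electronic energy and a barrier is measured from the reactant at its lowest located minimum, save where something else is named. The calculation gives a barrier that comes to 36.2 kcal/mol in electronic energy above the reactant at its lowest located minimum at ωB97M-V/def2-TZVP//B3LYP-D3(BJ)/def2-SVP in the gas phase. On the height of the climb: the blind forecast of 29.0 kcal/mol for the barrier in electronic energy above the reactant at its lowest located minimum at ωB97M-V/def2-TZVP//B3LYP-D3(BJ)/def2-SVP in the gas phase came out 7.2 kcal/mol too low.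

The same path offers a second place to start counting. The minimum at the reactant end is a starting point of its own, and from there the calculation has a barrier that comes to 35.8 kcal/mol in electronic energy above the minimum at the reactant end of the path at ωB97M-V/def2-TZVP//B3LYP-D3(BJ)/def2-SVP in the gas phase.

The same geometries can also be scored at other levels. Keeping the structures of the saddle point and of the minima on both sides as B3LYP-D3(BJ)/def2-SVP gave them, the barrier in electronic energy above the reactant at its lowest located minimum in the gas phase is 26.7 kcal/mol at B3LYP-D3(BJ)/def2-SVP, 32.2 kcal/mol at ωB97X-D/6-311+G(d,p), 30.8 kcal/mol at ωB97X-D/def2-SVP and 36.2 kcal/mol at ωB97M-V/def2-TZVP. Set against the level that produced the geometries, from B3LYP-D3(BJ)/def2-SVP to ωB97X-D/def2-SVP//B3LYP-D3(BJ)/def2-SVP the barrier, counted from the reactant at its lowest located minimum, rises by 4.1 kcal/mol; both barriers are in electronic energy in the gas phase. Likewise, from B3LYP-D3(BJ)/def2-SVP to ωB97X-D/6-311+G(d,p)//B3LYP-D3(BJ)/def2-SVP the barrier, counted from the reactant at its lowest located minimum, rises by 5.5 kcal/mol; both barriers are in electronic energy in the gas phase.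

Solvent models come last. At B3LYP-D3(BJ)/def2-SVP, in electronic energy, a conductor-like polarizable continuum model of acetonitrile in place of the gas phase moves the barrier, counted from the reactant at its lowest located minimum, by 0.4 kcal/mol: the two values count as about the same. Swapping the model for the same solvent, at B3LYP-D3(BJ)/def2-SVP, in electronic energy, the SMD (solvation model based on density) continuum model of acetonitrile in place of the gas phase moves the barrier, counted from the reactant at its lowest located minimum, by 0.3 kcal/mol: the two values count as about the same. The second solvent comes next: at B3LYP-D3(BJ)/def2-SVP, in electronic energy, a conductor-like polarizable continuum model of toluene in place of the gas phase moves the barrier, counted from the reactant at its lowest located minimum, by 0.3 kcal/mol: the two values count as about the same. With its other model, at B3LYP-D3(BJ)/def2-SVP, in electronic energy, the SMD (solvation model based on density) continuum model of toluene in place of the gas phase moves the barrier, counted from the reactant at its lowest located minimum, by 0.3 kcal/mol: the two values count as about the same.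

The path closes on a reaction energy that comes to 1.7 kcal/mol in electronic energy between the minima at the two ends of the path at ωB97M-V/def2-TZVP//B3LYP-D3(BJ)/def2-SVP in the gas phase. The calculation also has a reaction energy that comes to -4.1 kcal/mol in electronic energy between the minima at the two ends of the path at B3LYP-D3(BJ)/def2-SVP in the gas phase. The step ends with a reaction energy that comes to 5.8 kcal/mol in electronic energy between the separate, relaxed molecules of the two sides at ωB97M-V/def2-TZVP//B3LYP-D3(BJ)/def2-SVP in the gas phase. The blind forecast of 6.0 kcal/mol for the reaction energy in electronic energy between the separate, relaxed molecules of the two sides at ωB97M-V/def2-TZVP//B3LYP-D3(BJ)/def2-SVP in the gas phase came out 0.2 kcal/mol too high, which counts as a hit.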